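Start with what the forecaster could see, and what stayed hidden from it. It had the two drawn structures, the list of bonds that change, and the method and medium that were to be used. It had no energy, no length, no bond order from the calculation. You are in the same position for the next few minutes, so look at the drawing with me.

The reactant is `[H]/N=[c:7]1/o[c:4](O)[c:8](N)[n:2]1C`. Count the ring: an oxygen, N2 and the three carbons C4, C7 and C8, five atoms in all. C7 carries an imine nitrogen outside the ring, C4 carries a hydroxyl group, C8 an amino group, and N2 a methyl group. The product is `[H]/N=[C:7]1/O[C@:4]1(O)/[C:8](N)=[N:2]/C`. Here the oxygen, C4 and C7 make a ring of three atoms, and C8 and N2 hang from C4 as a side chain. What has to happen to get from one to the other? C4-C7 forms and N2-C7 breaks. In the drawing N2-C8 rises to a double bond and C4-C8 drops to a single bond. No second molecule takes part. At the saddle point the reacting atoms N2, C7, C4 and C8 form a ring of four atoms.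

How did the forecaster get from this to its guesses? The forecaster reasoned that the reactant is stabilised by delocalisation around the whole ring and that this stabilisation would be largely given up along the way. It thought the small ring of the product, with a doubly bonded carbon in it, would be costly to build. The forecaster judged that the hydroxyl and amino groups could help somewhat but should not make up for these two costs. The forecaster concluded that the step should cost energy overall, and it expected a transition state that lies late and looks like the product. It therefore expected C4-C7 to be already fairly short there and N2-C7 to be well stretched. For the barrier it expected a height suited to the contraction of a delocalised ring into a small one.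

Now to the calculation, geometry before anything else. Where does the breaking bond begin? The optimised reactant has N2-C7 at 1.38 Å at the reactant end of the path. At the saddle point you find N2-C7 at 1.99 Å at the transition state. On that distance, the forecast of 2.00 Å for N2-C7 was 0.01 Å too long, which counts as a hit. And the new bond? The same structure shows C4-C7 at 1.83 Å. The forecast of 1.85 Å for C4-C7 was 0.02 Å too long, which counts as a hit. For reference, the finished bond has C4-C7 at 1.45 Å at the product end of the path. The saddle point itself carries a single imaginary frequency of 550i cm-1, and of the stretching of the two forming and breaking bonds in the imaginary mode, C4-C7 makes up 60%.

Lengths tell you where the atoms are; how far have the bonds come? A word on terms: bond orders are Wiberg bond orders in the IAO basis and charges are IAO charges, at B3LYP-D3(BJ)/def2-SVP. The saddle point has a bond order of 0.40 for C4-C7 at the transition state and a bond order of 0.40 for N2-C7. Counted as progress, C4-C7 has made 42% of its change in bond order, while N2-C7 has made 66% of its change in bond order. The two neighbours in the four-atom ring show a bond order of 1.44 for N2-C8 and a bond order of 1.16 for C4-C8. Averaging the pair that forms and breaks, the two forming and breaking bonds have made 54% of their change in bond order on average. As to where on the path this structure stands, the blind forecast that the transition state would be late does not hold: this is a central transition state.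

That leaves the energies, and you need the convention before you hear one: unless something else is named, an energy here is an electronic energy at ωB97M-V/def2-TZVP on geometries from B3LYP-D3(BJ)/def2-SVP in the gas phase, and a barrier is counted from the minimum at the reactant end of the path. What does the product cost against the reactant? The two minima are separated by a reaction energy in electronic energy between the minima at the two ends of the path at ωB97M-V/def2-TZVP//B3LYP-D3(BJ)/def2-SVP in the gas phase that comes to 20.8 kcal/mol. How high is the climb to the saddle point? Two other methods on the same geometries come out with a barrier in electronic energy above the minimum at the reactant end of the path at B3LYP-D3(BJ)/def2-SVP in the gas phase that comes to 68.5 kcal/mol and a barrier in electronic energy above the minimum at the reactant end of the path at M06-2X/def2-TZVP//B3LYP-D3(BJ)/def2-SVP in the gas phase that comes to 71.0 kcal/mol. The third method yields a barrier in electronic energy above the minimum at the reactant end of the path at ωB97M-V/def2-TZVP//B3LYP-D3(BJ)/def2-SVP in the gas phase that comes to 69.6 kcal/mol. The outcome for the height: the blind forecast of 58.0 kcal/mol for the barrier in electronic energy above the minimum at the reactant end of the path at ωB97M-V/def2-TZVP//B3LYP-D3(BJ)/def2-SVP in the gas phase was 11.6 kcal/mol too low.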